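The forecaster thought at once of an elimination through a ring of six atoms, the imidate counterpart of the thermal loss of an acid from an ester. The starting material is `[H]/N=C(/C)OC1CC1`, a cyclopropyl group hung on the oxygen of an imidate, and the products are `CC(N)=O` and `C1=CC1`. With labels the whole change is written `[H]/[N:1]=[C:6](/C)[O:5][CH:2]1C[CH2:4]1>>C[C:6]([NH2:1])=[O:5].C1[CH:4]=[CH:2]1`.

The drawn structures tell what has to happen. H4 sits on C4, the ring carbon next to the oxygen-bearing carbon C2. The C4-H4 bond breaks. The N1-H4 bond forms. The O5-C2 bond breaks. The atoms N1, C6, O5, C2, C4 and H4 make up the ring of six. The methyl group on C6 takes no part in any of this.

On the height of the barrier the forecaster argued from two sides. It reasoned that eliminations of this family should already be costly, since two bonds would be well broken at the top while the new bond to nitrogen would be only partly made. It thought that nitrogen would help slightly as the acceptor of the hydrogen. The forecaster judged the second side to be the weightier one: the three-membered alkene should be much worse off than the saturated ring it comes from. It also expected the hydrogens on such a ring to be firmly held and poorly aimed for the cyclic arrangement. The forecaster concluded that the barrier should lie above that of an ordinary elimination of this kind.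

On the look of the transition state the forecaster reasoned from the same cost. It expected a product side lying high in energy, and it inferred that the saddle point should therefore come late. The forecaster pictured the bond from oxygen to the ring carbon as largely gone, and it expected the hydrogen to stand closer to nitrogen than to carbon.

Now to the calculation, beginning with the geometry. At the start it gives O5-C2 at 1.40 Å at the reactant end of the path and C4-H4 at 1.09 Å. The saddle point shows N1-H4 at 1.27 Å and C4-H4 at 1.44 Å and O5-C2 at 2.01 Å at the transition state. When the amide is made, the calculation finds N1-H4 at 1.01 Å at the product end of the path. As for the course of the path, the path runs in one stage.

How far has each bond come at the top? A word on the bookkeeping is needed here: charges are IAO charges and bond orders are Wiberg bond orders in the IAO basis. The calculation finds that N1-H4 has made 53% of its change in bond order at the transition state, and that C4-H4 has made 58% of its change in bond order. For the bond to oxygen, O5-C2 has made 64% of its change in bond order. Over the set, the three forming and breaking bonds have made 58% of their change in bond order on average. The ring bond that is to become the alkene shows a bond order of 1.42 for C2-C4. In the imidate part the calculation gives a bond order of 1.48 for C6-O5 and a bond order of 1.33 for C6-N1.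

The moving hydrogen carries 0.14 e on H4 at the reactant end of the path and then 0.21 e on H4 at the transition state. The oxygen holds -0.35 e on O5 at the reactant end of the path and then -0.44 e on O5 at the transition state.

Then the energies, with their convention stated once: barriers are counted from the minimum at the reactant end of the path; unless something else is named they are given in electronic energy, in the gas phase, at B3LYP-D3(BJ)/def2-SVP. The calculation gives a barrier of 61.5 kcal/mol in electronic energy above the minimum at the reactant end of the path at B3LYP-D3(BJ)/def2-SVP in the gas phase. For the whole step it gives a reaction energy of 23.4 kcal/mol in electronic energy between the minima at the two ends of the path at B3LYP-D3(BJ)/def2-SVP in the gas phase.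

That leaves the guesses, one at a time. On the barrier, the blind forecast of 58.0 kcal/mol for the barrier in electronic energy above the minimum at the reactant end of the path at B3LYP-D3(BJ)/def2-SVP in the gas phase came out 3.5 kcal/mol too low. On the new bond to nitrogen, the blind forecast of 1.30 Å for N1-H4 at the transition state came out 0.03 Å too long, which counts as a hit. On the bond from oxygen to the ring, the forecast of 2.05 Å for O5-C2 came out 0.04 Å too long, which counts as a hit. On the place of the saddle point along the path, the blind forecast that the transition state would be late does not hold: the transition state is central.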